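Look at the step as drawn, and read it with me: `c1c(/C(c2ccc(cc2)F)=N/O)c([c:3]c(CC)c1)OC[CH:2]=[CH2:1]>>c1cc(/C(=N\O)c2ccc([c:3]3[CH2:1][CH:2]COc32)CC)ccc1F`. What sits around the reacting atoms? You can see that C3, the ring carbon with the open valence, stands between two substituted ring carbons: one carries the ethyl group, the other the allyloxy oxygen. The next ring carbon beyond that oxygen-bearing carbon holds the oxime, which also bears the fluorophenyl group. C1 is the terminal methylene of the allyl double bond. C2 is its inner carbon, joined through a methylene group to the oxygen.

The drawing shows a closure of a six-membered ring by an aryl radical on an allyl group.

What has to change? One new bond forms, C1-C3, and C1-C2 turns into a single bond. As drawn, the product carries its open valence on C2. So you have two questions for the saddle point. How far apart are C1 and C3 there? And how does C1-C2 compare with the same bond in the two drawn structures?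

The optimised structure has a C1-C3 distance of 2.32 Å at the saddle point, alongside C1-C2 at 1.34 Å at the saddle point. For comparison, the calculation returns C1-C2 at 1.32 Å at the reactant end of the path and C1-C2 at 1.48 Å at the path's product end. Next to these stands C1-C3 at 1.52 Å at the path's end.

How high is the climb, then, and where does the step come out? Now the energies: the measure is gas-phase electronic energy, from the minimum at the start of the path. Both geometries and energies were taken from OrbMol v2, which is a neural network potential. The climb comes out as an 8.7 kcal/mol barrier. For the step as a whole, you have a reaction energy of -36.6 kcal/mol from the first minimum to the last. The path was followed from one starting conformer. The potential aims to copy ωB97M-V with def2-TZVPD.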